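How does `CC[C:1]#[N+:4][CH2-:3].CS[C:8]#[C:2]C>>CC[C:1]1=[N:4][CH2:3][C:2](C)=[C:8]1SC` get from two open-chain molecules to a ring, and how high is the barrier on the way?

Let us take it slowly, and begin with the bonds that have to be made. Two new bonds form: C1-C8 and C3-C2. None of the drawn bonds breaks outright; C8-C2 and C1-N4, triple in the starting material, each drop to a double bond.

Now read the atoms off the drawing. In `CC[C:1]#[N+:4][CH2-:3]`, C1 carries the ethyl group and is joined to N4, and N4 is joined to C3, the methylene end. In `CS[C:8]#[C:2]C`, C8 carries the methylthio group and C2 carries the methyl group. So C1 and C3, the two carbons at the ends of the chain through N4, each take one carbon of the triple bond: C1 takes C8 and C3 takes C2. The drawn product `CC[C:1]1=[N:4][CH2:3][C:2](C)=[C:8]1SC` has a five-membered ring. In it the methylthio group stands on C8, next to C1, and the methyl group stands on C2, next to C3. As drawn, from left to right, this step is a 1,3-dipolar cycloaddition of a nitrile ylide to an alkyne.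

With the drawing read, three things are open, and we take them in turn as we walk the path from the reactant end: where the transition state lies, how high it stands, and how far the forming bonds have come there. Two conventions come first. What follows is electronic energy at B3LYP-D3(BJ)/def2-SVP in the gas phase, with each barrier counted from the complex of the two partners, wherever nothing else is named. Charges are IAO charges and bond orders are Wiberg bond orders in the IAO basis.

Where does the transition state lie? 27% of the stretch of the path in which the bonds change lies before the transition state. Look now at the pair C1 and C8, and at the pair C3 and C2. 24% into the stretch of the path in which the bonds change, the electronic energy at B3LYP-D3(BJ)/def2-SVP in the gas phase stands at 11.6 kcal/mol above the complex of the two partners; C1-C8 is 2.50 Å long (bond order 0.15), C3-C2 is 2.53 Å long (0.18).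

How high is the barrier? The calculation gives a barrier of 11.7 kcal/mol at B3LYP-D3(BJ)/def2-SVP in the gas phase, in electronic energy, above the complex of the two partners. Beside it stands a barrier of 12.2 kcal/mol at ωB97M-V/def2-TZVP//B3LYP-D3(BJ)/def2-SVP in the gas phase, in electronic energy, above the complex of the two partners.

How far have the forming bonds come at the transition state? At the transition state the two forming bonds stand, on average, at 18% of their change in bond order; under 40% counts as early and over 60% as late, so it is early; the per cent of the stretch measures something else, the place on the way. The path runs in one stage.

Turn again to C1-C8 and C3-C2, the two new bonds. 100% into the stretch of the path in which the bonds change, the electronic energy at B3LYP-D3(BJ)/def2-SVP in the gas phase stands at 61.8 kcal/mol below the complex of the two partners; C1-C8 is 1.65 Å long (bond order 0.97), C3-C2 is 1.52 Å long (0.99). At 100% of that stretch the path is not yet at its end: the energy there lies 23.7 kcal/mol above the minimum at the product end of the path. The step as a whole has a -85.5 kcal/mol reaction energy at B3LYP-D3(BJ)/def2-SVP in the gas phase, in electronic energy, between the minima at the two ends of the path.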